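Bonds to make and break in `C/[C:3](C#N)=[C:8](\[OH:2])[C:5](=O)O>>[H]/[O+:2]=[C-:8]/[C:3](C)(C#N)[C:5](=O)O`: C5-C3 has to form and C5-C8 has to break. A carbon-carbon bond forms, a carbon-carbon bond breaks, a carbon-oxygen single bond becomes a double bond and a carbon-carbon double bond becomes a single bond: this pattern the step shares with the other members of its class, steps that start from one molecule, all from a public data set, all recomputed at one level. In the steps of one class the same bonds change and the same ones share an atom; the members have at most 10 non-hydrogen atoms.

The reactant is one open-chain molecule built around a carbon-carbon double bond, C8-C3, with no hydrogen directly on either carbon. C3 carries a methyl group and a cyano group. C8 carries the hydroxyl oxygen O2 and C5, the carbon of a carboxylic acid group. C5 is the atom that changes partners: it is bonded to C8 in the reactant and to C3 in the product, and its carboxyl group goes with it. C3 and C8 are neighbours in both structures, so the group shifts across one bond. At the saddle point, C3, C5 and C8 make up a three-membered ring, with O2 outside it. C8-C3 drops to a single bond, and C8-O2 rises to a double bond. In the product, C3 is a saturated carbon with four different substituents: methyl, cyano, carboxyl and C8. C8 now has two neighbours, C3 and O2, and bears a formal negative charge, while O2 keeps its hydrogen and bears a formal positive charge.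

The two barriers told here count from the minimum at the reactant end of the path; in this class one molecule passes through the saddle point; all at B3LYP-D3(BJ)/def2-SVP, geometries and harmonic frequencies too, as an ideal gas at 298.15 K and 1 atm. From electronic to Gibbs free energy a barrier adds three changes: zero-point energy, thermal enthalpy, and entropy times minus the temperature. This step has an electronic barrier of 77.1 kcal/mol; in free energy it stands at 75.7 kcal/mol: a correction of -1.4 kcal/mol. In the 65 steps counted for this class the median correction is -1.3 kcal/mol, four in five from -2.2 kcal/mol to -0.6 kcal/mol; this step's correction lies inside that range. To estimate a further step of this class, take 1.3 kcal/mol off its electronic barrier and expect to be within 0.9 kcal/mol, as for at least four in five counted steps. Checked on this step itself: 75.8 kcal/mol from the rule, 75.7 kcal/mol from the calculation, a distance of 0.1 kcal/mol, inside the margin.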